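Student: When this nitrile oxide adds to the methylcyclopentenone, what happens to the bonds along the way, and where does the top of the climb sit?

Tutor: Let us begin with what the drawings show. One partner is `CC[C:3]#[N+:2][O-:6]`. Its reacting carbon C3 carries an ethyl group and is drawn with a triple bond to N2, which bears the formal positive charge; O6, with the formal negative charge, sits at the other end of the three-atom chain. The other partner is `C[C:5]1=[CH:8]CCC1=O`, a five-membered carbon ring. C5 carries a methyl group and is attached directly to the carbonyl carbon of the ketone. C8 carries one hydrogen and is attached to a methylene group of the ring. The two are joined by a double bond.

Now look at the product, `CC[C:3]1=[N:2][O:6][C@H:8]2CCC(=O)[C@@:5]12C`. C3-C5 forms and O6-C8 forms, so a second ring has been fused onto the carbocycle. C3-N2 drops to a double bond, and C5-C8 drops to a single bond. C5 ends up with four carbon neighbours, and C8 keeps its hydrogen and now holds an oxygen. At the saddle point the reacting atoms form a ring of five atoms.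

That leaves several questions open. Does the path pass through one stage or through several? Where on it does the transition state lie? How far have the two new bonds come there, and is one of them further along than the other? How high is the barrier?

Two conventions are needed for the walk along the path. On the bookkeeping of bonds, bond orders are Wiberg bond orders in the IAO basis and charges are IAO charges. On the energies, unless something else is named, an energy here is an electronic energy at B3LYP-D3(BJ)/def2-SVP in the gas phase, and a barrier is counted from the complex of the two partners.

As to the shape of the path, the path has a single stage. The place to stop at is therefore the single summit, and what to look at there are the two gaps across which the partners meet, from C3 to C5 and from O6 to C8. In the calculation, 39% into the stretch of the path in which the bonds change, the electronic energy at B3LYP-D3(BJ)/def2-SVP in the gas phase stands at 17.4 kcal/mol above the complex of the two partners; C3-C5 is 2.21 Å long (bond order 0.28), O6-C8 is 2.16 Å long (0.29). This stop is the saddle point itself: the transition state lies at 39% of the stretch of the path in which the bonds change. Its character is then plain, for judged by how far the bond changes have come, the transition state is early. On the question of the two new bonds, O6-C8 and C3-C5 are about equally far along at the transition state.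

The height of this summit is a barrier in electronic energy above the complex of the two partners at B3LYP-D3(BJ)/def2-SVP in the gas phase that comes to 17.4 kcal/mol. A single-point energy on the same geometries yields a barrier in electronic energy above the complex of the two partners at ωB97M-V/def2-TZVP//B3LYP-D3(BJ)/def2-SVP in the gas phase that comes to 19.5 kcal/mol.

Beyond the summit, keep your eye on the same two distances and their bond orders, and also on where the energy stands against the starting complex. Further toward the product, 77% into the stretch of the path in which the bonds change, the electronic energy at B3LYP-D3(BJ)/def2-SVP in the gas phase stands at 1.7 kcal/mol below the complex of the two partners; C3-C5 is 1.78 Å long (bond order 0.76), O6-C8 is 1.80 Å long (0.70).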